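Student: How do I think through what happens when this ring meets this alkyne?

Tutor: Which of the two new carbon-carbon bonds gets going first? Keep that question in mind, and begin with the drawing: `CCO[c:1]1nc[cH:4][n:5][n:2]1.Fc1ccccc1[C:3]#[CH:7]>>CCO[c:1]1nc[cH:4][cH:7][c:3]1-c1ccccc1F.[N:5]#[N:2]`. As drawn, from left to right, this step is a Diels-Alder reaction of a triazine or pyridazine with an alkyne in which dinitrogen leaves in the same kinetic step. From the saddle point the path followed at this level leads down to the aromatic ring and dinitrogen and passes the bicyclic adduct's geometry without stopping at a minimum. Now name the players: partner A is `CCO[c:1]1nc[cH:4][n:5][n:2]1`, which bears C1, N2, C4 and N5, and partner B is `[CH:7]#[C:3]c1ccccc1F`, which bears C3 and C7.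

Read the bonds off the structures. Two bonds form, C1-C3 and C4-C7, and two break, C1-N2 and N5-C4. The atoms N2 and N5 leave the ring as dinitrogen, and a new six-membered ring remains. What sits on the reacting atoms? C1 carries the ethoxy group, C3 carries the fluorophenyl ring, and C4 and C7 each carry a hydrogen. So the two ends of the alkyne meet two quite different ring carbons. Do the new bonds grow at one pace? When do the ring bonds to nitrogen start to go? And what does all this cost?

Go to the saddle point, which has a single imaginary frequency of 480i cm-1. Its geometry has C1-C3 at 2.48 Å and C4-C7 at 1.91 Å and C1-N2 at 1.38 Å and N5-C4 at 1.40 Å at the transition state. For a second scale beside the distances, bond orders are Wiberg bond orders in the IAO basis and charges are IAO charges, at B3LYP-D3(BJ)/def2-SVP. On that scale, the bond order of C4-C7 at the transition state, 0.50, is larger than that of C1-C3, 0.19. C4-C7 has covered 36% of the way to its product bond order at the transition state, while C1-C3 has covered 15% of the way to its product bond order. That settles the opening question: along the path C4-C7 changes before C1-C3.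

Turn now to the ring bonds to nitrogen. Here the bond order of C1-N2 at the transition state, 1.21, and that of N5-C4, 1.18, are about the same, and along the path N5-C4 and C1-N2 change together. Then along the path C1-N2 lags behind C4-C7.

Where does the saddle point lie between the two ends? On average the four forming and breaking bonds stand at 20% of their change in bond order at the transition state, and this is an early transition state. The path runs in two stages through a single transition state, with no minimum between them.

Now for the cost. Energies are given in electronic energy at ωB97M-V/def2-TZVP//B3LYP-D3(BJ)/def2-SVP in the gas phase and a barrier is counted from the complex of the two partners, unless something else is named. The calculation gives a 29.9 kcal/mol barrier in electronic energy above the complex of the two partners at ωB97M-V/def2-TZVP//B3LYP-D3(BJ)/def2-SVP in the gas phase.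

What does it take to bend each partner into shape? The 21.6 kcal/mol of electronic energy to distort partner A, the 12.5 kcal/mol of electronic energy to distort partner B and the electronic interaction energy of -16.5 kcal/mol between them add up to the barrier of 17.6 kcal/mol in electronic energy above the separated molecules at B3LYP-D3(BJ)/def2-SVP in the gas phase.

Where does the step end? In the calculation it closes with a reaction energy of -95.9 kcal/mol in electronic energy between the minima at the two ends of the path at ωB97M-V/def2-TZVP//B3LYP-D3(BJ)/def2-SVP in the gas phase.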